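`Clc1ccc([C:8]#[N+:4][S-:9])cc1.C[C:6]#[CH:5]`

In `[S-:9][N+:4]#[C:8]c1ccc(Cl)cc1` the chlorophenyl ring is bonded to C8, and N4 links C8 to S9. The partner is a terminal alkyne with a hydrogen on C5 and the varied group on C6: a methyl group in `[CH:5]#[C:6]C`, a 2-thienyl ring in `[CH:5]#[C:6]c1cccs1`. The new bonds are C8-C6 and S9-C5. Each product holds a five-membered ring with sulfur and nitrogen side by side. The varied group sits on C6, an atom that gains a bond, and the chlorophenyl ring sits on the atom that C6 bonds to. What has to be known, then, is whether a change at that position touches the barrier at all, and what can be asked of the structures before any number is at hand.

From the structures the forecaster reasoned that a ring conjugated with the triple bond would narrow both frontier gaps. It reasoned that the ring should also spread the charge building at C6. A methyl group should offer only weak help there. The forecaster concluded that the 2-thienyl member should have the lower barrier, and it guessed a size for the gap.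

Unless something else is named, an energy here is an electronic energy at ωB97M-V/def2-TZVP on geometries from B3LYP-D3(BJ)/def2-SVP in the gas phase, and a barrier is counted from the separated molecules. The blind forecast that the 2-thienyl member would have the lower barrier holds: the barrier in electronic energy above the separated molecules at ωB97M-V/def2-TZVP//B3LYP-D3(BJ)/def2-SVP in the gas phase for the 2-thienyl member, 9.7 kcal/mol, is lower than that for the methyl member, 13.3 kcal/mol. On the size of the gap, the blind forecast of 2.0 kcal/mol for the gap by which the 2-thienyl member would lie below the other, both barriers taken in electronic energy above the separated molecules at ωB97M-V/def2-TZVP//B3LYP-D3(BJ)/def2-SVP in the gas phase, came out 1.6 kcal/mol too small, which counts as a hit.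

The barrier in electronic energy above the separated molecules at ωB97M-V/def2-TZVP//B3LYP-D3(BJ)/def2-SVP in the gas phase of the 2-thienyl member lies 3.6 kcal/mol below that of the methyl member.

A barrier alone says nothing of how the bonds behave at the top of the path, and that has to be examined bond by bond. For this purpose, by bond order is meant the Wiberg bond order in the IAO basis, at B3LYP-D3(BJ)/def2-SVP. The varied group stands on C6. The bond to ask about next is C8-C6, and the mean of the two forming bonds belongs with it. The two members are about the same in the mean share of their change in bond order that the two forming bonds have made and the share of its change in bond order that C8-C6 has made, all at the transition state.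

What of S9-C5, on the terminal carbon C5? The share of its change in bond order that S9-C5 has made at the transition state of the 2-thienyl member, 27%, is larger than that at the transition state of the methyl member, 21%. Do the two forming bonds of the methyl member keep pace with each other? S9-C5 and C8-C6 are about equally far along at the transition state of the methyl member. How evenly do the bonds change in each member? The synchronicity at the transition state of the 2-thienyl member, 0.77, is smaller than that at the transition state of the methyl member, 0.95.

Where on the path does the saddle point stand? The transition state is early in both members. And where does the step end? The reaction energy in electronic energy between the separate, relaxed molecules of the two sides at ωB97M-V/def2-TZVP//B3LYP-D3(BJ)/def2-SVP in the gas phase for the methyl member, -84.4 kcal/mol, is higher than that for the 2-thienyl member, -86.1 kcal/mol.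

One check remains for a sceptic: what do the barriers come to with the functional that supplied the geometries? The barrier in electronic energy above the separated molecules at B3LYP-D3(BJ)/def2-SVP in the gas phase for the 2-thienyl member, 5.6 kcal/mol, is lower than that for the methyl member, 9.9 kcal/mol.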